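`C[C:5](C)(/[CH:7]=[CH:4]/c1cccc(F)c1)[S:9][C:8]#[N:2]`

Start with what sits where. C5 is a tertiary carbon: it carries two methyl groups, the sulfur S9, and the alkene carbon C7. C7 carries one hydrogen and is double-bonded to C4, the far alkene carbon, which carries the fluorophenyl ring and one hydrogen. S9 is bonded to C5 and to C8, and C8 ends in N2 through a triple bond.

The reaction as drawn: `C[C:5](C)(/[CH:7]=[CH:4]/c1cccc(F)c1)[S:9][C:8]#[N:2]>>C[C:5](C)=[CH:7][C@@H:4](c1cccc(F)c1)[N:2]=[C:8]=[S:9]`

The step drawn here, read from left to right, is a [3,3]-sigmatropic rearrangement of an allylic cyanate or thiocyanate to an isocyanate or isothiocyanate.

Reading the two sides against each other, N2-C4 forms and S9-C5 breaks. C7-C4 drops to a single bond, C5-C7 rises to a double bond, N2-C8 drops from a triple to a double bond, and C8-S9 rises to a double bond. On the right, C4 holds the nitrogen, the aryl ring and its hydrogen, while C5 keeps both methyl groups as an alkene carbon.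

From the structures alone, the forecaster expected one concerted motion through a single transition state with no intermediate. The forecaster reasoned that S9-C5 was a weak tertiary bond, and that positive charge on C5 would be stabilised by the methyl groups. It reasoned that the fluorophenyl ring on C4 should delocalise positive charge across the allylic system, and that the thiocyanate nitrogen would be a reluctant nucleophile. So S9-C5 cleavage was expected to run ahead of N2-C4 formation. The forecaster judged the conversion to be favourable, so the transition state should sit midway between the two ends. It concluded that tertiary C5 and the aryl ring on C4 should lower the barrier.

Now the path itself. For these notes, the level is B3LYP-D3(BJ)/def2-SVP in the gas phase, the energies are given in electronic energy and a barrier is counted from the minimum at the reactant end of the path, unless something else is named. By bond order is meant the Wiberg bond order in the IAO basis, by charge the IAO charge.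

The bonds to watch are S9-C5 and N2-C4. 24% of the way along the stretch of the path in which the bonds change, the electronic energy at B3LYP-D3(BJ)/def2-SVP in the gas phase lies 9.5 kcal/mol above the minimum at the reactant end of the path; N2-C4 measures 2.70 Å (bond order 0.05), S9-C5 measures 2.43 Å (0.48).

Where does the transition state lie? The transition state comes at 64% of the stretch of the path in which the bonds change. The blind forecast that the transition state would be central holds: early or late is judged here by the bond orders: on average the two forming and breaking bonds have come 57% of their way at the transition state (early under 40%, late over 60%), which makes it central; the place on the way, in per cent of the stretch, is a second measure.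

How high is the climb? The calculation gives a barrier that comes to 23.3 kcal/mol in electronic energy above the minimum at the reactant end of the path at ωB97M-V/def2-TZVP//B3LYP-D3(BJ)/def2-SVP in the gas phase. Along the path itself it arrives at a barrier that comes to 14.2 kcal/mol in electronic energy above the minimum at the reactant end of the path at B3LYP-D3(BJ)/def2-SVP in the gas phase. The blind forecast of 25.0 kcal/mol for the barrier in electronic energy above the minimum at the reactant end of the path at B3LYP-D3(BJ)/def2-SVP in the gas phase was 10.8 kcal/mol too high.

Do S9-C5 and N2-C4 change together or one after the other? S9-C5 is half changed at 29% of the stretch of the path in which the bonds change, and N2-C4 is half changed at 76% of that stretch. The blind forecast that S9-C5 would change before N2-C4 along the path holds: along the path N2-C4 lags behind S9-C5. Then the shape of the path: the forecast that the path would run in one stage does not hold: the path runs in two stages through a single transition state, with no minimum between them.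

Back to N2-C4 and S9-C5, on the far side of the transition state. 74% of the way along the stretch of the path in which the bonds change, the electronic energy at B3LYP-D3(BJ)/def2-SVP in the gas phase lies 13.3 kcal/mol above the minimum at the reactant end of the path; N2-C4 measures 1.97 Å (bond order 0.45), S9-C5 measures 3.08 Å (0.07).

At 74% of that stretch the path is not yet at its end: the energy there lies 21.0 kcal/mol above the minimum at the product end of the path. The step as a whole has a reaction energy of -7.7 kcal/mol in electronic energy between the minima at the two ends of the path at B3LYP-D3(BJ)/def2-SVP in the gas phase. B3LYP-D3(BJ)/def2-SVP puts this step's reaction energy too low: on the same geometries ωB97M-V/def2-TZVP gives -1.7 kcal/mol.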